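The question is how high the barriers are on the two paths by which `COCC1=C[C@H](c2ccccc2)N=NC1` loses dinitrogen, one leading to the E-alkene and one to the Z-alkene, and what sets their transition states apart.

The reactant is a six-membered ring with two neighbouring nitrogen atoms, `COC[C:1]1=[CH:7][C@H:3](c2ccccc2)[N:6]=[N:5][CH2:8]1`. C3 carries the phenyl group and one hydrogen, and it is bonded to N6 on one side and to C7 on the other. C7 carries one hydrogen and is joined by the ring's carbon-carbon double bond to C1. C1 carries the methoxymethyl group. C8 is a plain methylene between C1 and N5, and N5 is joined to N6 by a double bond. C3 is a stereocentre as drawn, and it stops being one in the diene.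

Which bonds change can be read from this drawing. Two bonds break, C3-N6 and C8-N5. C3-C7 rises to a double bond, C1-C8 rises to a double bond and N5-N6 rises to a triple bond, while C7-C1 drops to a single bond. N5 and N6 leave as `N#N`, and the four carbons C8, C1, C7 and C3 remain as the chain of a diene. Both paths share this list of changes. The E-alkene path runs `COC[C:1]1=[CH:7][C@H:3](c2ccccc2)[N:6]=[N:5][CH2:8]1>>COC[C:1](/[CH:7]=[CH:3]/c1ccccc1)=[CH2:8].[N:6]#[N:5]`, and the Z-alkene path runs `COC[C:1]1=[CH:7][C@H:3](c2ccccc2)[N:6]=[N:5][CH2:8]1>>COC[C:1](/[CH:7]=[CH:3]\c1ccccc1)=[CH2:8].[N:6]#[N:5]`. The two paths differ in one thing as drawn, the arrangement about the alkene C3-C7. In `[CH2:8]=[C:1](/[CH:7]=[CH:3]/c1ccccc1)COC` the phenyl group and C1 stand trans across that bond, and in `C=C(/C=C\c1ccccc1)COC` they stand cis.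

From the structures one would expect the whole difference to lie in the placing of the phenyl group on C3. The forecaster pictured a boat-like ring in both transition states. The phenyl group would sit pseudo-equatorial on the way to the E-alkene and pseudo-axial on the way to the Z-alkene. The forecaster reasoned that the folded phenyl group would be forced toward the C8 methylene and the methoxymethyl group. It thought that this inward placement would cost real energy at the transition state. The forecaster expected that the E-alkene path would have the lower barrier. It guessed that the gap would equal the difference between an equatorial and an axial phenyl group in such a boat-like ring.

Unless something else is named, an energy here is an electronic energy at ωB97M-V/def2-TZVP on geometries from B3LYP-D3(BJ)/def2-SVP in the gas phase, and a barrier is counted from the reactant at its lowest located minimum. The blind forecast that the E-alkene path would have the lower barrier holds: the barrier in electronic energy above the reactant at its lowest located minimum at ωB97M-V/def2-TZVP//B3LYP-D3(BJ)/def2-SVP in the gas phase on the E-alkene path, 10.6 kcal/mol, is lower than that on the Z-alkene path, 14.5 kcal/mol. On the size of the gap, the blind forecast of 3.0 kcal/mol for the gap by which the E-alkene path would lie below the other, both barriers taken in electronic energy above the reactant at its lowest located minimum at ωB97M-V/def2-TZVP//B3LYP-D3(BJ)/def2-SVP in the gas phase, came out 0.9 kcal/mol too small, which counts as a hit.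

Set side by side from the common zero, the two paths give this result: the barrier in electronic energy above the reactant at its lowest located minimum at ωB97M-V/def2-TZVP//B3LYP-D3(BJ)/def2-SVP in the gas phase of the Z-alkene path lies 3.9 kcal/mol above that of the E-alkene path. The E-alkene path is favoured over the Z-alkene path, of the paths computed.

What, then, do the two transition states look like along the reaction? Progress is counted as the share of a bond's change in bond order that has been made at the saddle point, and the bond orders are of Wiberg's kind, in the IAO basis, at B3LYP-D3(BJ)/def2-SVP. The transition state is early in both paths. What do the breaking bonds show? The two paths are about the same in the mean share of their change in bond order that the two breaking bonds have made and the share of its change in bond order that C3-N6 has made, all at the transition state. At the methylene end of the ring, C8-N5 has made 26% of its change in bond order at the E-alkene transition state, and C8-N5 has made 31% of its change in bond order at the Z-alkene transition state. How evenly do the two paths carry their changes through the saddle point? The synchronicity at the E-alkene transition state, 0.78, is smaller than that at the Z-alkene transition state, 0.84.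

The far side of the reaction can be compared as well. For the diene and dinitrogen as separate molecules, the reaction energy in electronic energy between the separate, relaxed molecules of the two sides at ωB97M-V/def2-TZVP//B3LYP-D3(BJ)/def2-SVP in the gas phase on the Z-alkene path, -33.9 kcal/mol, is higher than that on the E-alkene path, -38.9 kcal/mol.

Last comes the pair of barriers from the method behind the geometries: the barrier in electronic energy above the reactant at its lowest located minimum at B3LYP-D3(BJ)/def2-SVP in the gas phase on the Z-alkene path, 8.9 kcal/mol, is higher than that on the E-alkene path, 6.1 kcal/mol.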